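`CC[C:9]1=[CH:1][CH:5]=[CH:3]C1.FC(F)[CH:2]=[O:4]`

How far does the group on C9 shift the barrier when this aldehyde adds across a five-membered diene ring?

Let us begin with the drawing and take the ethyl member: `CC[C:9]1=[CH:1][CH:5]=[CH:3]C1.FC(F)[CH:2]=[O:4]>>CC[C@@:9]12C[C@@H:3]([CH:5]=[CH:1]1)[C@@H:2](C(F)F)[O:4]2`. In the diene `CC[C:9]1=[CH:1][CH:5]=[CH:3]C1` the ethyl group sits on C9, and the reacting carbons run C9, C1, C5, C3. A methylene links C3 back to C9 to close the five-membered ring, and C3 carries a hydrogen and no group. The aldehyde `[O:4]=[CH:2]C(F)F` has a difluoromethyl group on its carbonyl carbon C2, and its oxygen is O4.

Two bonds form, C3-C2 and C9-O4, and the reacting atoms make a ring of six atoms at the transition state. Along the way C5-C1 rises to a double bond, while C3-C5, C1-C9 and C2-O4 each drop to a single bond.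

The other members change one group on C9: the methyl member `C[C:9]1=[CH:1][CH:5]=[CH:3]C1`, the methoxy member `CO[C:9]1=[CH:1][CH:5]=[CH:3]C1` and the methoxycarbonyl member `COC(=O)[C:9]1=[CH:1][CH:5]=[CH:3]C1`. That group stands directly on the atom that receives O4. Sorted by the atom attached to C9, ethyl and methyl bond through an alkyl carbon, methoxy through an oxygen, and methoxycarbonyl through a carbonyl carbon.

What would a forecaster say from these drawings? The forecaster reasoned that the two fluorines would leave the carbonyl strongly electron-poor and that it would want an electron-rich diene. The forecaster judged that methoxy would be the strongest donor and that it would give the lowest barrier. The forecaster thought that the two alkyl groups would be weaker donors and that they would lie close to each other above methoxy. The forecaster argued that ethyl would lie slightly below methyl because the extra carbon would be a marginally better donor. The forecaster expected that the methoxycarbonyl group would pull density out of the diene and that it would give the highest barrier.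

Now we can turn to the calculation. Here the level is ωB97M-V/def2-TZVP//B3LYP-D3(BJ)/def2-SVP in the gas phase, energies are told in electronic energy and a barrier is measured from the separated molecules, save where something else is named.

Here are the barriers. The blind forecast that the barriers would rise in the order the methoxy member, the ethyl member, the methyl member and the methoxycarbonyl member holds as far as the calculation tells them apart: in rising order of the barrier in electronic energy above the separated molecules at ωB97M-V/def2-TZVP//B3LYP-D3(BJ)/def2-SVP in the gas phase: the methoxy member, 6.1 kcal/mol; the methyl member, 9.4 kcal/mol, and the ethyl member, 9.6 kcal/mol, about the same; the methoxycarbonyl member, 15.9 kcal/mol. The spread comes to a range of 9.8 kcal/mol between the lowest and the highest value of the barrier in electronic energy above the separated molecules at ωB97M-V/def2-TZVP//B3LYP-D3(BJ)/def2-SVP in the gas phase in the series. Next to it stands a range of 9.8 kcal/mol between the lowest and the highest value of the barrier in electronic energy above the separated molecules at B3LYP-D3(BJ)/def2-SVP in the gas phase in the series.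

Does the reaction energy go along with the barrier here? In rising order of the reaction energy in electronic energy between the separate, relaxed molecules of the two sides at ωB97M-V/def2-TZVP//B3LYP-D3(BJ)/def2-SVP in the gas phase: the ethyl member, -21.3 kcal/mol, and the methoxy member, -21.2 kcal/mol, and the methyl member, -21.2 kcal/mol, about the same; the methoxycarbonyl member, -13.6 kcal/mol.

For the rest of the answer, the bond orders are of Wiberg's kind, in the IAO basis and the charges are IAO charges, at B3LYP-D3(BJ)/def2-SVP. How far has each new bond come at the transition state? Take C3-C2 in two members: C3-C2 has covered 57% of the way to its product bond order at the transition state of the methoxycarbonyl member, and C3-C2 has covered 53% of the way to its product bond order at the transition state of the methoxy member. Then C9-O4: in rising order of the share of its change in bond order that C9-O4 has made at the transition state: the methoxy member, 21%; the ethyl member, 29%, and the methyl member, 29%, and the methoxycarbonyl member, 32%, about the same. Comparing the two new bonds, at the transition state of the methoxy member, C3-C2 is further along than C9-O4, and C3-C2 is further along than C9-O4 at the transition state of the methoxycarbonyl member. On the path as a whole, the transition state of the methoxy member is early, and the transition state of the methoxycarbonyl member is central.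

Now O4, the atom that bonds to C9. The calculation shows a charge of -0.53 e on O4 at the transition state of the methoxy member beside a charge of -0.47 e on O4 at the transition state of the methoxycarbonyl member.

That leaves the atom that bears the group. In rising order of the charge on C9 at the transition state: the methoxycarbonyl member, 0.08 e; the ethyl member, 0.16 e, and the methyl member, 0.16 e, about the same; the methoxy member, 0.32 e.

Does the charge on C9 go along with the barrier?

Among the four members, in every pair that differs in both, the lower barrier in electronic energy above the separated molecules at ωB97M-V/def2-TZVP//B3LYP-D3(BJ)/def2-SVP in the gas phase goes with the more positive charge on C9 at the transition state.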